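The question: for `FC(F)(F)[C:4]#[N+:8][O-:9].C/[CH:1]=[CH:6]\CO>>C[C@H:1]1[O:9][N:8]=[C:4](C(F)(F)F)[C@H:6]1CO`, which bonds change, and how high is the barrier of this step?

The trifluoromethyl group sits on C4, the carbon end of the nitrile oxide. C4 is triply bonded to N8, which carries a formal plus charge, and N8 is singly bonded to O9, which carries a formal minus charge. The alkene has a methyl group on C1 and a hydroxymethyl group on C6, drawn on the same side of the double bond, and each of these two carbons carries one hydrogen.

The chain C4, N8, O9 has two ends, and the alkene offers two carbons, so two new bonds close a ring. The product shows which end goes to which carbon: O9 is bonded to C1, the carbon with the methyl group, and C4 is bonded to C6, the carbon with the hydroxymethyl group. So C4-C6 forms and O9-C1 forms in the same step. C6-C1 drops to a single bond, and C4-N8 drops to a double bond. The ring of the product has five atoms, in the order C1, O9, N8, C4, C6. N8 and O9 stay bonded to each other, the formal charges are gone as drawn, and C4 still bears the trifluoromethyl group. C1 and C6 are neighbours in the ring, each with its own substituent and its hydrogen, and both are drawn as stereocentres. No atom is lost and no hydrogen moves: the product holds every atom of both reactants. At the transition state the reacting atoms form a ring of five atoms.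

The remaining question is how high the barrier to this ring closure stands.

Energies are electronic, at B3LYP-D3(BJ)/def2-SVP; the barrier is counted from the complex of the two partners; each number in a solvent rests on single points at the gas-phase geometries and is set against the gas phase; 0.5 kcal/mol or less counts as about the same. For this ring closure the calculation finds a barrier of 11.9 kcal/mol in the gas phase. The conductor-like model lowers the barrier by 0.5 kcal/mol in acetonitrile and lowers it by 0.3 kcal/mol in toluene: both count as about the same as in the gas phase. SMD lowers the barrier by 0.2 kcal/mol in acetonitrile and raises it by 0.3 kcal/mol in toluene: both count as about the same as in the gas phase. For toluene SMD leaves the barrier 0.6 kcal/mol above the conductor-like model's, the larger of the two gaps between the models.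

Charges are IAO charges. The labelled atoms are C1 and C6 of the alkene and C4, N8 and O9 of the nitrile oxide: C4-C6 and O9-C1 form, C6-C1 drops to a single bond and C4-N8 drops to a double bond. At the transition state the labelled atoms bear 0.20 e less charge, signs aside, than at the reactant end of the path. Of every 100 steps computed alike whose labelled atoms bear over 0.10 e less charge, signs aside, at the transition state, acetonitrile in the conductor-like model lowers the barrier in 31, leaves it about the same in 35 and raises it in 34: this step is one of the 35 with about the same barrier; in SMD acetonitrile leaves this step's barrier about the same.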